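`CC(=O)O[C:6]1=[C:5](C)[CH2:9][N:2]=[N:7][CH2:4]1`

The bonds C9-N2 and C4-N7 have to break, and no bond forms between atoms that are unbonded on the left of the reaction as drawn: `CC(=O)O[C:6]1=[C:5](C)[CH2:9][N:2]=[N:7][CH2:4]1>>CC(=O)O[C:6]([C:5](C)=[CH2:9])=[CH2:4].[N:2]#[N:7]`. The step drawn here, read from left to right, is a retro-Diels-Alder loss of dinitrogen from a 3,6-dihydropyridazine to a diene. The reactant, `CC(=O)O[C:6]1=[C:5](C)[CH2:9][N:2]=[N:7][CH2:4]1`, is a single six-membered ring of four carbon atoms and two adjacent nitrogen atoms. N2 and N7 share a double bond, N2 is attached to C9, and N7 is attached to C4. C9 and C4 each carry two hydrogens, and they are joined to C5 and C6 respectively. C5 and C6 share the carbon-carbon double bond of the ring. C5 bears a methyl group, and C6 bears the oxygen of an acetate ester group. The product side holds two separate molecules. One is dinitrogen, `[N:2]#[N:7]`, in which N7-N2 rises to a triple bond and neither nitrogen keeps a bond to carbon. The other is the open-chain diene `[CH2:9]=[C:5](C)[C:6](=[CH2:4])OC(C)=O`, whose four-carbon chain runs C9, C5, C6, C4. In it, C9-C5 rises to a double bond, C6-C4 rises to a double bond, and C5-C6 drops to a single bond. C9 and C4 are the two methylene ends of the diene. The energies are electronic, in the gas phase; a reaction energy is the difference between the separate, relaxed molecules of the two sides; the geometries come from B3LYP-D3(BJ)/def2-SVP and stay the same at both levels. This step's reaction energy is -29.7 kcal/mol at B3LYP-D3(BJ)/def2-SVP and -36.2 kcal/mol at B3LYP-D3(BJ)/def2-TZVP; that is a shift of -6.5 kcal/mol. In this class, with 345 steps counted, shifts run from -6.6 kcal/mol to -5.5 kcal/mol in eight cases of ten, with a median of -6.1 kcal/mol; this step, one of those counted, lies inside that span. As to a further step of the class, the reaction energy at B3LYP-D3(BJ)/def2-TZVP is estimated as the one at B3LYP-D3(BJ)/def2-SVP less 6.1 kcal/mol, give or take 0.6 kcal/mol (how far the span above reaches from its median); what the margin covers is the shift's spread among the counted steps, not the error of either level. This step by the rule: -29.7 kcal/mol less 6.1 kcal/mol comes to -35.8 kcal/mol; the calculation at B3LYP-D3(BJ)/def2-TZVP has -36.2 kcal/mol; the difference, 0.4 kcal/mol, is inside the margin.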